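At the reactant end of the path, before any bond has started to change, there are two separate molecules and no bond joins them. The reaction as drawn is `[CH:1]#[N+:3][S-:4].c1cncc([C:5]2=[CH:8]CCC2)c1>>c1cncc([C@@:5]23CCC[C@@H:8]2[CH:1]=[N:3][S:4]3)c1`. As drawn, from left to right, this step is a 1,3-dipolar cycloaddition of a nitrile sulfide to an alkene.

What is the smaller molecule? It is `[CH:1]#[N+:3][S-:4]`, a chain of three heavy atoms. C1 carries one hydrogen and is drawn with a triple bond to N3. N3 bears a formal positive charge, and S4, at the other end of the chain, bears a formal negative charge.

What is the other molecule? It is `c1cncc([C:5]2=[CH:8]CCC2)c1`, a cyclopentene with a pyridine ring as its substituent. Its carbocycle has five members and one double bond. That double bond joins C5 and C8. C5 carries no hydrogen; its substituent is the pyridine ring, attached through the ring carbon that is separated from the ring nitrogen by one further carbon. C8 carries one hydrogen. Each of these two alkene carbons also has a methylene group of the carbocycle as its neighbour.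

Which bonds form? Two do. C1-C8 forms, joining the hydrogen-bearing end of the chain to the hydrogen-bearing alkene carbon. S4-C5 forms, joining the sulfur end of the chain to the carbon that bears the pyridine ring.

What becomes of the bonds already present? None of them breaks. C8-C5 drops to a single bond. C1-N3 is drawn as a triple bond in the reactant and as a double bond in the product. The nitrogen-sulfur bond is drawn single on both sides.

What does the product look like? It is `c1cncc([C@@:5]23CCC[C@@H:8]2[CH:1]=[N:3][S:4]3)c1`. The new ring has five members, and it shares one edge with the carbocycle. Its atoms, in order, are C1, N3, S4, C5 and C8. C1 still carries its hydrogen and is now a ring carbon doubly bonded to N3. C5 now bears four carbon or sulfur neighbours: S4, C8, a methylene group and the pyridine ring. C8 bears C1, C5, a methylene group and its hydrogen. Both C5 and C8 are drawn as stereocentres.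

A bond's progress is the share made of its change in Wiberg bond order from end to end of the path; the energies, electronic, in the gas phase, at B3LYP-D3(BJ)/def2-SVP, count from the complex of the two partners. This step's barrier is 10.8 kcal/mol and its reaction energy -35.2 kcal/mol. At the saddle point C1-C8 measures 2.17 Å (bond order 0.30) and S4-C5 measures 3.06 Å (bond order 0.16).

The 410 steps of its class, computed alike, have a median of 27% for how far the two forming bonds have come at the saddle point, and eight of ten lie between 22% and 32%; here it is 24% on the mean: this step lies inside that span. Up to a reaction energy of -33.6 kcal/mol, their median, these steps make up the more downhill half, with saddle points at a median of 26%; the other half at 29%: in this class the bonds have come less far at the saddle points of the more downhill steps; this step is of the more downhill half. From class to class: of the 87 classes computed alike, the third whose median reaction energies are the most downhill (-107.9 kcal/mol to -31.5 kcal/mol) has its classes' saddle points at a median of 27%, the middle third 39%, the third at the uphill end (-9.5 kcal/mol to +39.7 kcal/mol) 51%; this step's class, at -33.6 kcal/mol, is of the first third; for related steps textbooks know this direction, the more downhill the earlier the saddle point, as the Hammond postulate. Within 5 points of the median of this step's class: there lie eight of ten or more of its steps, and so much a next step of the class has to allow for; less far the more downhill that next step is. With the geometries unchanged, a better level, ωB97M-V/def2-TZVP, gives this step a barrier of 15.7 kcal/mol and a reaction energy of -43.8 kcal/mol. At ωB97M-V/def2-TZVP the median reaction energy for this step's class would be about -44 kcal/mol in place of -33.6 kcal/mol.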